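Notes to self on what "the barrier" of this cycloaddition means. Start from the drawing: `COC(=O)[C:6](C(C)=O)=[N+:4]=[N-:2].FC(F)(F)[C:7]#[CH:8]>>COC(=O)[C@@:6]1(C(C)=O)[N:4]=[N:2][CH:8]=[C:7]1C(F)(F)F`. In `COC(=O)[C:6](C(C)=O)=[N+:4]=[N-:2]` the diazo carbon C6 carries a methyl ester group and an acetyl group, and the chain runs on through N4 to the terminal N2. In `FC(F)(F)[C:7]#[CH:8]` C7 carries the trifluoromethyl group and C8 carries a hydrogen. C6-C7 forms and N2-C8 forms, so a five-membered ring closes. In `COC(=O)[C@@:6]1(C(C)=O)[N:4]=[N:2][CH:8]=[C:7]1C(F)(F)F` C6 keeps both carbonyl groups and has four non-hydrogen neighbours.

Before any number, the expectation from the structures alone. The forecaster reasoned that the ester and acetyl groups on C6 stabilise the diazo compound and make it a poorer donor. It reasoned that the trifluoromethyl group drains the alkyne too, so the pair should be mismatched and the barrier should sit above that of a simpler diazo compound with a plain alkyne. The forecaster thought that the diazo unit bends easily, which should keep the climb within bounds. For the reaction energy, the forecaster expected the trade of the triple bond and the diazo system for two new single bonds to release energy. It expected the lost stabilisation at C6 and the packed quaternary centre to take some of that back.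

Convention for everything below: unless something else is named, an energy here is an electronic energy at ωB97M-V/def2-TZVP on geometries from B3LYP-D3(BJ)/def2-SVP in the gas phase, and a barrier is counted from the separated molecules. For this saddle point the calculation gives a 21.5 kcal/mol barrier in electronic energy above the separated molecules at ωB97M-V/def2-TZVP//B3LYP-D3(BJ)/def2-SVP in the gas phase. On the barrier, the blind forecast of 22.0 kcal/mol for the barrier in electronic energy above the separated molecules at ωB97M-V/def2-TZVP//B3LYP-D3(BJ)/def2-SVP in the gas phase came out 0.5 kcal/mol too high, which counts as a hit. The product side comes out with a -42.1 kcal/mol reaction energy in electronic energy between the separate, relaxed molecules of the two sides at ωB97M-V/def2-TZVP//B3LYP-D3(BJ)/def2-SVP in the gas phase. The blind forecast of -36.0 kcal/mol for the reaction energy in electronic energy between the separate, relaxed molecules of the two sides at ωB97M-V/def2-TZVP//B3LYP-D3(BJ)/def2-SVP in the gas phase came out 6.1 kcal/mol too high.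

Now the kinds of energy. Zero-point energy is the vibrational energy that a molecule keeps even in its lowest vibrational state. With it included I get a 22.2 kcal/mol barrier in electronic energy with zero-point energy above the separated molecules at ωB97M-V/def2-TZVP//B3LYP-D3(BJ)/def2-SVP in the gas phase. Next in line is a 21.8 kcal/mol barrier in enthalpy above the separated molecules at ωB97M-V/def2-TZVP//B3LYP-D3(BJ)/def2-SVP in the gas phase. The free-energy step is the one to remember: going from electronic energy to free energy (harmonic, 1 atm) at B3LYP-D3(BJ)/def2-SVP in the gas phase raises the barrier, counted from the separated molecules, by 12.5 kcal/mol. That leaves a 34.1 kcal/mol barrier in free energy (harmonic, 1 atm) above the separated molecules at ωB97M-V/def2-TZVP//B3LYP-D3(BJ)/def2-SVP in the gas phase. Treating the low modes differently yields a 35.4 kcal/mol barrier in free energy (low modes after Grimme, 1 atm) above the separated molecules at ωB97M-V/def2-TZVP//B3LYP-D3(BJ)/def2-SVP in the gas phase. Changing the standard state of the harmonic value produces a 32.2 kcal/mol barrier in free energy (harmonic, 1 M) above the separated molecules at ωB97M-V/def2-TZVP//B3LYP-D3(BJ)/def2-SVP in the gas phase.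

Then the level of theory, same geometries throughout: the barrier in electronic energy above the separated molecules in the gas phase, always with the saddle point and the minima on both sides as optimised at B3LYP-D3(BJ)/def2-SVP, comes to 15.3 kcal/mol at B3LYP-D3(BJ)/def2-SVP, 21.1 kcal/mol at B3LYP-D3(BJ)/def2-TZVP, 20.8 kcal/mol at M06-2X/6-311+G(d,p), 19.8 kcal/mol at PBE0-D3(BJ)/def2-TZVP and 21.5 kcal/mol at ωB97M-V/def2-TZVP. Against the geometry's own level, going from B3LYP-D3(BJ)/def2-SVP to B3LYP-D3(BJ)/def2-TZVP//B3LYP-D3(BJ)/def2-SVP, in electronic energy in the gas phase, raises the barrier, counted from the separated molecules, by 5.8 kcal/mol. Likewise, going from B3LYP-D3(BJ)/def2-SVP to M06-2X/6-311+G(d,p)//B3LYP-D3(BJ)/def2-SVP, in electronic energy in the gas phase, raises the barrier, counted from the separated molecules, by 5.5 kcal/mol, and going from B3LYP-D3(BJ)/def2-SVP to PBE0-D3(BJ)/def2-TZVP//B3LYP-D3(BJ)/def2-SVP, in electronic energy in the gas phase, raises the barrier, counted from the separated molecules, by 4.5 kcal/mol.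

Finally the medium. For acetonitrile, going from the gas phase to a conductor-like polarizable continuum model of acetonitrile at B3LYP-D3(BJ)/def2-SVP, in electronic energy, raises the barrier, counted from the separated molecules, by 1.7 kcal/mol, while going from the gas phase to the SMD (solvation model based on density) continuum model of acetonitrile at B3LYP-D3(BJ)/def2-SVP, in electronic energy, moves the barrier, counted from the separated molecules, by 0.5 kcal/mol, which counts as about the same. For toluene, going from the gas phase to a conductor-like polarizable continuum model of toluene at B3LYP-D3(BJ)/def2-SVP, in electronic energy, moves the barrier, counted from the separated molecules, by 1.0 kcal/mol, which counts as about the same, and going from the gas phase to the SMD (solvation model based on density) continuum model of toluene at B3LYP-D3(BJ)/def2-SVP, in electronic energy, moves the barrier, counted from the separated molecules, by 0.4 kcal/mol, which counts as about the same.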